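Start with the groups on the reacting atoms in this reaction: `COC(=O)[C:8](C#N)=[N+:5]=[N-:4].N#CC[N:2]=[CH2:9]>>COC(=O)[C@@:8]1(C#N)[N:5]=[N:4][N:2](CC#N)[CH2:9]1`. The step drawn here, read from left to right, is a 1,3-dipolar cycloaddition of a diazo compound to an imine. What sits on the carbon of the diazo compound? C8 carries two groups, a methyl ester and a cyano group, and it bears no hydrogen. Its neighbour N5 has a formal positive charge as drawn, and the terminal atom N4 has a formal negative charge. Now turn to the imine. Its carbon, C9, is a methylene end with two hydrogens. Its nitrogen, N2, carries a cyanomethyl group, so a methylene stands right next to N2, with a cyano group on that methylene. You therefore have a second cyano group in the reaction, and this one stands on no reacting atom.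

Which bonds have to change? Read C8, N5 and N4 as a chain of three atoms: the two ends of that chain are the atoms that gain new partners. Two bonds form. Which way round do they join? C8-C9 forms, carbon to carbon, and N4-N2 forms, nitrogen to nitrogen. In the same step, C8-N5 drops to a single bond, and C9-N2 drops to a single bond.

What do you get? The product has a new five-membered ring of C8, N5, N4, N2 and C9, and it has no formal charges. C8 now bears the ester, the cyano group, N5 and C9, and it is drawn as a stereocentre. N2 bears its cyanomethyl group, N4 and C9.

Both barriers are electronic energies in the gas phase, counted from the separated molecules, on geometries from B3LYP-D3(BJ)/def2-SVP. +4.3 kcal/mol: by so much this step's barrier moves from B3LYP-D3(BJ)/def2-SVP, 17.6 kcal/mol, to B3LYP-D3(BJ)/def2-TZVP, 21.9 kcal/mol. In its class, 61 steps computed alike, the same change comes to +3.3 kcal/mol in the median and to between +2.3 kcal/mol and +4.9 kcal/mol in eight of ten: this step lies inside that span. The barrier at B3LYP-D3(BJ)/def2-SVP with the class's median added came within 1.6 kcal/mol of the barrier at B3LYP-D3(BJ)/def2-TZVP in eight of ten or more of these steps: allow for as much on a next step of the class. On this step itself 17.6 kcal/mol with the median added gives 20.9 kcal/mol, 1.0 kcal/mol from the 21.9 kcal/mol at B3LYP-D3(BJ)/def2-TZVP: within that allowance; taken as it is, the barrier at B3LYP-D3(BJ)/def2-SVP misses that at B3LYP-D3(BJ)/def2-TZVP by 4.3 kcal/mol; this step is one of the 61 steps counted.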